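Question: how does the barrier of the step `[H]/N=[C:7](/C)[NH:8][C:2](=O)[OH:4]>>[H]/N=[C:7](/C)[OH:4].O=[C:2]=[NH:8]` come out at each level applied to one set of optimised structures?

Start from the structures as drawn. In `[H]/N=[C:7](/C)[NH:8][C:2](=O)[OH:4]` the carbon C7 carries a methyl group and an imine nitrogen with its hydrogen, and it is singly bonded to N8. N8 bears one hydrogen and links C7 to C2. C2 is the carbon of a carbamic acid group: it holds a carbonyl oxygen and the hydroxyl oxygen O4. The products are `[H]/N=[C:7](/C)[OH:4]`, in which O4 with its hydrogen now stands on C7, and `O=[C:2]=[NH:8]`, in which N8 and C2 remain joined. The hydroxyl group therefore changes its place from C2 to C7, and the molecule parts into two fragments. In terms of bonds, C7-O4 forms, while N8-C7 breaks and C2-O4 breaks. N8-C2 rises to a double bond. The atoms C7, N8, C2 and O4 are the four reacting atoms, and at the saddle point they form a ring of four atoms.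

The saddle point and the minima on both sides of it were optimised at B3LYP-D3(BJ)/def2-SVP in the gas phase; every other level is a single point on those structures. Three questions are open. How high is the climb to this four-membered saddle point? What does each of the other levels make of it? What does the step cost between its two end minima?

A convention comes before any energy: unless something else is named, an energy here is an electronic energy at B3LYP-D3(BJ)/def2-SVP in the gas phase, and a barrier is counted from the minimum at the reactant end of the path.

For the barriers, keeping the structures of the saddle point and of the minima on both sides as B3LYP-D3(BJ)/def2-SVP gave them, the barrier in electronic energy above the minimum at the reactant end of the path in the gas phase is 68.9 kcal/mol at B3LYP-D3(BJ)/def2-SVP, 69.5 kcal/mol at B3LYP/def2-SVP and 71.3 kcal/mol at M06-2X/def2-TZVP.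

Next come the reaction energies, in the same order of levels. The geometry's own level yields a reaction energy of 16.7 kcal/mol in electronic energy between the minima at the two ends of the path at B3LYP-D3(BJ)/def2-SVP in the gas phase. The single point that leaves out the dispersion term has a reaction energy of 16.1 kcal/mol in electronic energy between the minima at the two ends of the path at B3LYP/def2-SVP//B3LYP-D3(BJ)/def2-SVP in the gas phase. The third level returns a reaction energy of 14.9 kcal/mol in electronic energy between the minima at the two ends of the path at M06-2X/def2-TZVP//B3LYP-D3(BJ)/def2-SVP in the gas phase.

What remains is the shift of the barrier against the geometry's own level. In the calculation, going from B3LYP-D3(BJ)/def2-SVP to B3LYP/def2-SVP//B3LYP-D3(BJ)/def2-SVP, in electronic energy in the gas phase, moves the barrier, counted from the minimum at the reactant end of the path, by 0.6 kcal/mol, which counts as about the same. For the remaining level, going from B3LYP-D3(BJ)/def2-SVP to M06-2X/def2-TZVP//B3LYP-D3(BJ)/def2-SVP, in electronic energy in the gas phase, raises the barrier, counted from the minimum at the reactant end of the path, by 2.3 kcal/mol.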